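At the reactant end of the path, every bond stands as drawn, and the molecule is an open chain: `C[C:9](/[CH:1]=[N:3]/c1ccc(Cl)cc1)=[N+:5]=[N-:2]>>C[c:9]1[cH:1][n:3](-c2ccc(Cl)cc2)[n:2][n:5]1`. The step drawn here, read from left to right, is a ring closure of an alpha-diazoimine to a 1,2,3-triazole.

The left side shows one neutral molecule with two functional groups on adjacent carbons. C9 carries the diazo group: N5 is bonded directly to C9 and bears the formal positive charge, while N2, the terminal atom, bears the formal negative charge. C9 also carries a methyl group, and its third neighbour is C1. C1 holds one hydrogen and is joined to N3 by the double bond of the imine. N3 carries a para-chlorophenyl group. Read along its backbone, the reacting part is a chain of five atoms in the sequence N2, N5, C9, C1, N3, with N2 and N3 at its two ends. The chlorine stands on the aryl ring, opposite the ring carbon bonded to N3, and lies outside this chain.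

The drawn change is compact. N3-N2 forms, joining the imine nitrogen to the terminal diazo nitrogen, and this new bond links the two ends of the chain. It is the one bond that forms, and no bond breaks outright. The remaining changes are changes of bond order among the same atoms. Written with localised bonds, the product has a double bond between the two ring carbons, so C1-C9 rises to a double bond, and N3-C1 and N5-C9 each drop to a single bond. N5 and N2 stay bonded to each other, as do N5 and C9.

The right side shows a neutral molecule that holds a five-membered ring of two carbons and three nitrogens, and the formal charges of the diazo group are absent from its drawing. The substituents stay where they were. The methyl group remains on C9, the hydrogen on C1 and the para-chlorophenyl group on N3, and this aryl group now stands on a ring nitrogen. N2 and N5 carry no substituent on either side of the reaction.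

A bond's progress is the share made of its change in Wiberg bond order from end to end of the path; the energies, electronic, in the gas phase, at B3LYP-D3(BJ)/def2-SVP, count from the minimum at the reactant end of the path. 6.7 kcal/mol up to the saddle point, -20.5 kcal/mol from end to end of the path. At the saddle point N3-N2 measures 2.29 Å (bond order 0.30). The 54 steps of its class, computed alike, have a median of 20% for how far the forming bond has come at the saddle point, and eight of ten lie between 16% and 23%; here it is 20%: this step lies inside that span. Cut in two at their median reaction energy, -22.4 kcal/mol, these steps part so: the more downhill half has its saddle points at a median of 19%, the other half at 21%: in this class the bonds have come less far at the saddle points of the more downhill steps; this step is of the less downhill half. Its class beside two others computed alike, in the order of their median reaction energies; each gives that median and the median of how far the bonds have come at the saddle points: 222 steps of the kind a diimide reduction of an alkene: -71.4 kcal/mol, 21%; this step's own class, 54 steps: -22.4 kcal/mol, 20%; 508 steps of the kind a [1,5]-sigmatropic hydrogen shift: -3.4 kcal/mol, 49%. Eight of ten or more of the steps of this step's class keep within 4 points of its median; allow for as much on a next step of the class; less far the more downhill that next step is.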